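In the first reactant, `CC(=O)[C:3]#[N+:4][S-:1]`, an acetyl group sits on C3, which is triply bonded to N4, and S1 stands at the end of the chain on N4; in the second, `COC[C:2]#[N:5]`, a methoxymethyl group sits on C2, which is triply bonded to N5. The reaction as drawn is `CC(=O)[C:3]#[N+:4][S-:1].COC[C:2]#[N:5]>>COC[c:2]1[s:1][n:4][c:3](C(C)=O)[n:5]1`. As drawn, from left to right, this step is a 1,3-dipolar cycloaddition of a nitrile sulfide to a cyano group. N4 carries a formal positive charge and S1 a formal negative charge, while the second reactant carries no formal charge. The carbonyl carbon of the acetyl group is the atom bonded to C3, and the methylene carbon of the methoxymethyl group is the atom bonded to C2. The product, `COC[c:2]1[n:5][c:3](C(C)=O)[n:4][s:1]1`, contains one five-membered ring, made up of one sulfur atom, two nitrogen atoms and two carbon atoms. Two bonds form: C3-N5 joins the carbon end of the first reactant to the nitrile nitrogen of the second, and S1-C2 joins the sulfur end to the nitrile carbon. No bond breaks as drawn; C3-N4 and N5-C2, each triple in its reactant, are ring bonds in the product, where no triple bond remains. Both formal charges are gone on the product side. The acetyl group stands on C3 in the ring, between N4 and N5, and the methoxymethyl group stands on C2, between N5 and S1. In this class two molecules become one; both reaction energies are differences between the separate, relaxed molecules of the two sides, product side less reactant side; geometries, harmonic frequencies and energies are all computed at B3LYP-D3(BJ)/def2-SVP in the gas phase. The electronic reaction energy of this step, -54.9 kcal/mol, becomes -51.4 kcal/mol with zero-point energy: the correction amounts to +3.5 kcal/mol. Joining two molecules into one turns part of their free motion into vibrations; each vibration holds zero-point energy even at absolute zero, and the product side carries more of that energy. Leaving the class aside and counting all 22,029 computed steps in which two molecules become one, none larger than 28 non-hydrogen atoms, the correction has a median of +4.5 kcal/mol, and four in five lie between +3.4 kcal/mol and +5.6 kcal/mol; for a step whose class is not counted, that gives: electronic reaction energy plus 4.5 kcal/mol, margin 1.1 kcal/mol. That count is mostly of cycloadditions, though, and a whole class of any kind can lie outside its margin. In this class by itself 61 steps are counted: a median correction of +3.7 kcal/mol, with four in five from +3.4 kcal/mol to +4.9 kcal/mol; this step lies inside that range. With the class known, add 3.7 kcal/mol to a further step's electronic reaction energy to get the one with zero-point energy, with a margin of 1.2 kcal/mol, as far as that range reaches from the median; it is the correction's spread that the margin measures: how accurate the reaction energy is at this level is another matter. On this step, by the count of molecules alone, -54.9 kcal/mol plus 4.5 kcal/mol gives -50.4 kcal/mol, 1.0 kcal/mol from the computed -51.4 kcal/mol: inside the count's margin of 1.1 kcal/mol. The class's rule yields -54.9 kcal/mol plus 3.7 kcal/mol, that is -51.2 kcal/mol, and leaves 0.2 kcal/mol to the computed -51.4 kcal/mol: inside the class's margin of 1.2 kcal/mol; here the class's rule comes nearer.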